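In `[CH:3]#[N+:2][NH-:9].c1coc([C:5]#[CH:6])n1>>c1coc(-[c:5]2[cH:3][n:2][nH:9][cH:6]2)n1`, the oxazole ring sits directly on C5, one of the two alkyne carbons, and is attached through its ring carbon between oxygen and nitrogen. The other alkyne carbon, C6, is the terminal one and bears one hydrogen. The partner is the parent nitrile imine, a chain of three atoms with a formal positive charge on the central N2 and a formal negative charge on N9. Its two ends, C3 and N9, each bear one hydrogen and no other group. C3 is joined to N2 by a triple bond, as C5 is joined to C6 in the alkyne. The two molecules add end to end: C3-C5 forms at the carbon end of the chain and N9-C6 forms at its nitrogen end, closing a ring through C3, N2, N9, C6 and C5. The product holds a new ring of five atoms, with the two nitrogens adjacent. In it C5 bears the oxazole ring, C3, C6 and N9 each bear one hydrogen, N2 bears none, and both formal charges are gone.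

We have computed 33 reactions of this reaction's class ourselves and counted them into a card (a summary in numbers, counted over reactions of one class); as drawn, each of them is a 1,3-dipolar cycloaddition of a nitrile imine to an alkyne; all of them pair a nitrile imine with a terminal alkyne; the card takes, of each reaction, the path that bonds the substituted carbon of the alkyne to the carbon end of the dipole; their size: 10 to 15 non-hydrogen atoms in all. All energies here are electronic, at ωB97M-V/def2-TZVP//B3LYP-D3(BJ)/def2-SVP in the gas phase, and a barrier is measured from the separated molecules. The card's barriers have a median of 5.5 kcal/mol; eight of ten lie between 1.5 kcal/mol and 9.4 kcal/mol. The card's test on itself: each member is left out in turn and given the median of the others; the mean absolute error is 2.3 kcal/mol, and 52% of the estimates lie within two kcal/mol. Estimated from the other members alone, this reaction's barrier is 5.7 kcal/mol. Calculated, this reaction's barrier is 4.8 kcal/mol. Against the card's middle eight tenths this barrier lies inside the span. The estimate is 0.9 kcal/mol too high; this miss is smaller than the card's mean error, 2.3 kcal/mol. At the saddle point, for C3-C5 eight of ten of the card's reactions have 2.32 Å to 2.47 Å, the card estimates 2.36 Å, and the calculation gives 2.35 Å; for N9-C6 eight of ten of the card's reactions have 2.28 Å to 2.45 Å, the card estimates 2.37 Å, and the calculation gives 2.44 Å.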